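`c1ccc(Oc2cc[c:4]([N+:8]#[C-:9])cc2)cc1`

Three labelled atoms carry the reaction, the ring carbon C4, the nitrogen N8 and the terminal carbon C9, and a phenoxy group stands para to C4 on the ring that bears them: `c1ccc(Oc2cc[c:4]([N+:8]#[C-:9])cc2)cc1>>c1ccc(Oc2cc[c:4]([C:9]#[N:8])cc2)cc1`. The step drawn here, read from left to right, is a rearrangement of an isocyanide to a nitrile.

What kind of molecule is the reactant? It is a diaryl ether: two benzene rings joined through one oxygen atom. One ring is an unsubstituted phenyl group. The other has two substituents, the ether oxygen and, para to it, the isocyano group.

What does each reacting atom bear in the reactant? C4 is a ring carbon with two ring carbons as neighbours, and each of these two carries a hydrogen. Its third bond goes to N8, and C4 itself carries no hydrogen. N8 has two neighbours, C4 and C9, is joined to C9 by a triple bond, and bears a formal positive charge. C9 has N8 as its one neighbour and bears a formal negative charge. The two formal charges cancel, and the molecule as a whole is neutral.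

Which bonds change? One bond breaks and one forms: C4-N8 breaks, and C4-C9 forms, in the same step. The triple bond between N8 and C9 is drawn on both sides of the arrow. The ether oxygen, the phenyl group and the remaining ring atoms keep the same connections on both sides.

What is new in the product? C4 now bears C9, and the cyano group hangs from the ring through its carbon. N8 is the terminal atom, and the product carries no formal charges.

Counted from the reactant at its lowest located minimum; in this class one molecule passes through the saddle point; all at B3LYP-D3(BJ)/def2-SVP in the gas phase, the geometries and harmonic frequencies too. Zero-point energy is what a molecule's vibrations keep at absolute zero; a barrier takes in its change from starting point to saddle point. A correction of -1.6 kcal/mol leads from 41.6 kcal/mol in electronic energy to 40.0 kcal/mol with zero-point energy. Four in five of 192 counted reactions of the class show a correction from -1.8 kcal/mol to -1.6 kcal/mol, median -1.6 kcal/mol. Taking 1.6 kcal/mol off the electronic barrier of each of these reactions gave the one with zero-point energy to within 0.2 kcal/mol in at least four cases in five: the margin to keep. Here: 41.6 kcal/mol less 1.6 kcal/mol leaves 40.0 kcal/mol, against 40.0 kcal/mol computed: 0.0 kcal/mol apart, inside the margin.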